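What lay before the forecaster was the drawn reaction, `O=[c:5]1[o:2][n:6][c:9]([CH3:3])[o:8]1>>[N:6](=[C:9]=[O:8])[CH3:3].O=[C:5]=[O:2]`, the list of bonds that change, and the level and medium at which the step was to be treated. No energy, no length and no bond order was available to it. The reactant `[CH3:3][c:9]1[n:6][o:2][c:5](=O)[o:8]1` is a ring of five atoms that carries a methyl group on C9 and a carbonyl oxygen on C5. The products are `[CH3:3][N:6]=[C:9]=[O:8]` and `O=[C:5]=[O:2]`. To get from one side to the other, N6-O2 breaks and C5-O8 breaks, which frees C5 with its two oxygen neighbours. The methyl carbon moves as well: C3-C9 breaks and C3-N6 forms.

The forecaster reasoned that the barrier should be governed mainly by the cleavage of the nitrogen-oxygen bond. It thought that this bond would be weak, and that the release of the small fragment would help the cleavage along. The bridging methyl group was expected to support the nitrogen while that atom gives up its oxygen. The forecaster argued that coupling the methyl shift to the ring opening would still carry a cost, and it guessed its barrier on these grounds. For the geometry, the forecaster expected N6-O2 to be clearly stretched at the saddle point, since it thought that this cleavage would start the process. The methyl group should then sit bridged between C9 and N6, with the new bond to nitrogen expected to be still long. The forecaster concluded that the transition state would be central, since breaking and forming would both be partly advanced.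

Geometry comes before energy. In the reactant minimum the optimised structure has N6-O2 at 1.41 Å at the reactant end of the path, and at the saddle point it has N6-O2 at 1.94 Å at the transition state. The forecast of 2.00 Å for N6-O2 is 0.06 Å longer than the calculated value and counts as a hit. The other ring bond that opens shows C5-O8 at 1.38 Å at the reactant end of the path and then C5-O8 at 2.26 Å at the transition state. For the migrating methyl carbon the calculation finds C3-C9 at 1.56 Å on the side of its old partner and C3-N6 at 2.19 Å on the side of its new one. On that contact to nitrogen: the forecast of 2.05 Å for C3-N6 is 0.14 Å shorter than the calculated value and counts as a hit.

The saddle point carries a single imaginary frequency of 385i cm-1. Within that mode, N6-O2 makes up 46% of the stretching of the four forming and breaking bonds in the imaginary mode, and C5-O8 makes up 33% of the stretching of the four forming and breaking bonds in the imaginary mode.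

How far has each bond come? A convention is needed here: by bond order is meant the Wiberg bond order in the IAO basis, by charge the IAO charge, at B3LYP-D3(BJ)/def2-SVP. Among the two ring bonds, C5-O8 stands at 86% of its change in bond order at the transition state, and N6-O2 stands at 66% of its change in bond order. By this measure C5-O8 leads, and the guess that the cleavage of N6-O2 would start the process does not hold. For the methyl carbon, C3-C9 stands at 20% of its change in bond order, and C3-N6 stands at 14% of its change in bond order. As to the sequence, along the path N6-O2 changes before C3-N6, and along the path C5-O8 changes before C3-C9. Over the whole set, the four forming and breaking bonds have made 47% of their change in bond order on average at the transition state. Regarding the position of the saddle point, the blind forecast that the transition state would be central holds: the transition state is central.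

There remains the energy, and its terms are these: energies are given in electronic energy at ωB97M-V/def2-TZVP//B3LYP-D3(BJ)/def2-SVP in the gas phase, unless something else is named, and a barrier is counted from the minimum at the reactant end of the path. From end to end the step has a reaction energy of -36.6 kcal/mol in electronic energy between the minima at the two ends of the path at ωB97M-V/def2-TZVP//B3LYP-D3(BJ)/def2-SVP in the gas phase. Two other functionals were applied to the same geometries. One yields a barrier of 40.4 kcal/mol in electronic energy above the minimum at the reactant end of the path at B3LYP-D3(BJ)/def2-SVP in the gas phase. The other yields a barrier of 47.2 kcal/mol in electronic energy above the minimum at the reactant end of the path at M06-2X/def2-TZVP//B3LYP-D3(BJ)/def2-SVP in the gas phase. The reference treatment arrives at a barrier of 43.2 kcal/mol in electronic energy above the minimum at the reactant end of the path at ωB97M-V/def2-TZVP//B3LYP-D3(BJ)/def2-SVP in the gas phase. The blind forecast of 38.0 kcal/mol for the barrier in electronic energy above the minimum at the reactant end of the path at ωB97M-V/def2-TZVP//B3LYP-D3(BJ)/def2-SVP in the gas phase lies 5.2 kcal/mol under the calculated value.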